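`COC[C@:8]1(C)[CH2:1][C:5](=O)[O:6]1`

Which bonds are gone and which are new when this step turns one molecule into two, and between which labelled atoms? C8 carries a methyl group and a methoxymethyl group, and C1 next to it is a methylene carbon, in the reaction as drawn: `COC[C@:8]1(C)[CH2:1][C:5](=O)[O:6]1>>COC[C:8](C)=[CH2:1].O=[C:5]=[O:6]`. As drawn, from left to right, this step is a loss of carbon dioxide from a beta-lactone ([2+2] cycloreversion to an alkene). The reactant `COC[C@:8]1(C)[CH2:1][C:5](=O)[O:6]1` holds a four-membered ring of three carbons and one oxygen. In that ring, C5 is the carbonyl carbon, bonded to C1, to O6 and to an oxygen outside the ring, and O6 closes the ring onto C8. C8 is drawn as a stereocentre. The product side holds two molecules: the alkene ether `[CH2:1]=[C:8](C)COC` and carbon dioxide `O=[C:5]=[O:6]`. C1-C5 breaks, and C8-O6 breaks. No pair of atoms that stands apart in the reactant is newly joined. C1-C8 rises to a double bond in the alkene, where C8 bears no stereo mark. O6-C5 rises to a double bond in carbon dioxide. A reaction energy is the difference between the separate, relaxed molecules of the two sides; the energies are electronic, in the gas phase; the geometries come from B3LYP-D3(BJ)/def2-SVP and stay the same at both levels. For this step the calculation gives a reaction energy of -5.0 kcal/mol at B3LYP-D3(BJ)/def2-SVP and of -4.8 kcal/mol at ωB97M-V/def2-TZVP: a shift of +0.2 kcal/mol. Among the 172 steps counted for this class, the median shift is +1.2 kcal/mol, with eight of ten between +0.3 kcal/mol and +1.7 kcal/mol; this step is among those counted and lies under that span. Given a further step of the class, its reaction energy at B3LYP-D3(BJ)/def2-SVP plus 1.2 kcal/mol stands for the one at ωB97M-V/def2-TZVP, give or take 0.9 kcal/mol, as far as that span reaches from the median; that margin is on the change of level alone. This step by the rule: -5.0 kcal/mol plus 1.2 kcal/mol comes to -3.8 kcal/mol, where ωB97M-V/def2-TZVP gives -4.8 kcal/mol; the two values lie 1.0 kcal/mol apart, outside the margin.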